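Which bonds have to be made and broken in the step `C[Si](C)(C)O[C@@H:7]1[CH2:9][O:8][C:5]1=O>>C[Si](C)(C)O[CH:7]=[C:5]=O.[CH2:9]=[O:8]`, and what stands on each side of it? Two bonds have to be broken, C7-C9 and O8-C5, and two single bonds have to become double, C7-C5 and C9-O8. As drawn, from left to right, this step is a [2+2] cycloreversion of a beta-lactone to a ketene and a carbonyl compound.

The reactant, `C[Si](C)(C)O[C@@H:7]1[CH2:9][O:8][C:5]1=O`, is a four-membered cyclic ester with a trimethylsilyloxy group as its one substituent. Its ring runs from the carbonyl carbon C5 through the ring oxygen O8 and the methylene carbon C9 to C7, which closes back on C5. The product side holds two molecules. The ketene `C[Si](C)(C)O[CH:7]=[C:5]=O` takes in C7 and C5, and the carbonyl compound `[CH2:9]=[O:8]`, which is formaldehyde, takes in C9 and O8. C5 ends double-bonded on both sides, to C7 and to its carbonyl oxygen. The trimethylsilyloxy group is on C7, the one stereocentre drawn in the reactant; as the ketene carbon, C7 is drawn with a double bond to C5 and carries a single hydrogen. C9 carries two hydrogens and ends as the carbon of formaldehyde, double-bonded to O8.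

Both reaction energies are differences between the separate, relaxed molecules of the two sides, product side less reactant side; everything here is at B3LYP-D3(BJ)/def2-SVP in the gas phase, the geometries and harmonic frequencies too; in this class one molecule becomes two; each species counts as an ideal gas at 1 atm, 298.15 K. The electronic reaction energy of this step, 46.9 kcal/mol, becomes 27.8 kcal/mol in free energy: the correction amounts to -19.1 kcal/mol. One molecule ends as two, so vibration has turned into free motion: the entropy term alone comes to -14.9 kcal/mol; beside the entropy term stands -4.2 kcal/mol of zero-point energy and thermal enthalpy. Across all classes, over 8,144 computed steps in which one molecule becomes two (none larger than 24 non-hydrogen atoms), around a median of -15.1 kcal/mol, four in five of the corrections lie from -17.1 kcal/mol to -13.3 kcal/mol; a step of an unknown class can go by this: take 15.1 kcal/mol off its electronic reaction energy, give or take 2.0 kcal/mol. That margin comes from the steps counted, most of which lose a small molecule, and does not hold for every class: many steps that split a molecule take off about 18 kcal/mol. -17.5 kcal/mol is the median correction of 167 counted steps of this one class; four in five of them lie from -18.4 kcal/mol to -16.9 kcal/mol; the step told here stands under that range. With the class known, take 17.5 kcal/mol off a further step's electronic reaction energy to get the one in free energy, with a margin of 0.9 kcal/mol, as far as that range reaches from the median; both margins are on the correction between the two kinds of energy, neither on the level's own error. Worked on this step, the rule by the count of molecules gives 31.8 kcal/mol; computed: 27.8 kcal/mol; 4.0 kcal/mol apart, outside the count's margin of 2.0 kcal/mol. With the class known, 46.9 kcal/mol less 17.5 kcal/mol comes to 29.4 kcal/mol, which leaves 1.6 kcal/mol to the computed 27.8 kcal/mol, outside the class's margin of 0.9 kcal/mol; on this step the class's rule is the closer of the two.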